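`CO/[CH:8]=[CH:6]/[CH:5]=[CH:7]/C.N#C[C:4]#[CH:9]`

What changes in this reaction when the methoxy group on C8 is replaced by a cyano group?

Let us begin with what stays the same in both reactions. The partner is always `[CH:9]#[C:4]C#N`, in which C4 carries a cyano group and C9 carries a hydrogen. The other molecule always has double bonds drawn at the two ends of the four carbons C7, C5, C6 and C8, and a methyl group sits on C7. Two bonds form, C7-C9 and C8-C4, and these close a ring of six carbons. C5-C6 rises to a double bond, C7-C5 and C6-C8 each drop to a single bond, and C9-C4 drops to a double bond.

One thing differs, the group on C8. The methoxy member starts from `CO/[CH:8]=[CH:6]/[CH:5]=[CH:7]/C` and gives `CO[C@@H]1C=C[C@H](C)C=C1C#N`, and the cyano member starts from `C/[CH:7]=[CH:5]/[CH:6]=[CH:8]/C#N` and gives `C[C@@H:7]1[CH:5]=[CH:6][C@H:8](C#N)[C:4](C#N)=[CH:9]1`. C8 is itself a reacting atom, one end of the new bond C8-C4, so the group stands directly on the site of change.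

That raises some questions. What does the swap do to the barrier? What happens to C8-C4, at the changed atom? And what about C7-C9, at the far end of the chain?

Take the barrier. Energies are given in electronic energy at ωB97M-V/def2-TZVP//B3LYP-D3(BJ)/def2-SVP in the gas phase, unless something else is named, and a barrier is counted from the separated molecules. For the swap itself, going from the methoxy member to the cyano member raises the barrier in electronic energy above the separated molecules at ωB97M-V/def2-TZVP//B3LYP-D3(BJ)/def2-SVP in the gas phase by 6.4 kcal/mol, from 16.7 kcal/mol to 23.1 kcal/mol. Beside that stands a second pair of barriers: the barrier in electronic energy above the separated molecules at B3LYP-D3(BJ)/def2-SVP in the gas phase for the methoxy member, 9.3 kcal/mol, is lower than that for the cyano member, 16.3 kcal/mol.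

Now to the transition states, where some statements rest on bond orders. By bond order is meant the Wiberg bond order in the IAO basis, at B3LYP-D3(BJ)/def2-SVP. How does the bond at the changed atom look in the two optimised structures? In the calculation, C8-C4 at the transition state of the methoxy member, 2.64 Å, is longer than that bond at the transition state of the cyano member, 2.56 Å.

Then C7-C9: how does it stand against C8-C4 within each member? The computed geometries give this answer: C7-C9 at the transition state of the methoxy member, 2.05 Å, is shorter than C8-C4, 2.64 Å, and C8-C4 at the transition state of the cyano member, 2.56 Å, is longer than C7-C9, 2.08 Å. Which of the two new bonds has come further in each? Here, at the transition state of the methoxy member, C7-C9 is further along than C8-C4, and at the transition state of the cyano member, C7-C9 is further along than C8-C4. What of the share of change each bond has made? The two members are about the same in the C7-C9 distance, the share of its change in bond order that C7-C9 has made and the share of its change in bond order that C8-C4 has made, all at the transition state. And where do these saddle points lie on the path? In the calculation, the transition state is early in both members.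

Where does the step end? The reaction energy in electronic energy between the separate, relaxed molecules of the two sides at ωB97M-V/def2-TZVP//B3LYP-D3(BJ)/def2-SVP in the gas phase for the methoxy member, -61.5 kcal/mol, is lower than that for the cyano member, -58.5 kcal/mol.

And does the C8-C4 distance at the transition state go along with the barrier?

In this pair the lower barrier in electronic energy above the separated molecules at ωB97M-V/def2-TZVP//B3LYP-D3(BJ)/def2-SVP in the gas phase goes with the longer C8-C4 distance at the transition state.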